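Notes to self on the ring closure of `N[c:8]1[cH:7][c:2](N)[c:5](N)[nH]1` to `NC1=CC2(N)NC12N`. The forecaster could see the two drawn structures, the list of bonds that change, and the method and medium that were asked about. It saw no energy, no length and no bond order from the calculation.

What the drawings say: the reactant is a five-membered ring with one ring nitrogen and three amino groups. C5 and C8 are the two ring carbons next to that nitrogen. In the product C5-C8 forms across the ring, so the nitrogen, C5 and C8 make a three-membered ring, and C5, C8, C7 and C2 make a four-membered ring fused to it. No bond breaks and nothing leaves. The one double bond left in the product drawing is between C2 and C7.

Now the forecast. The forecaster reasoned that the cost of the step would be the lost delocalization of the ring plus the building of two small fused rings in one motion. It thought that the three amino groups should soften this cost somewhat, and it expected their lone pairs to help C5 and C8 on the way to the saddle point. The forecaster still expected a barrier beyond thermal reach. On the look of the transition state, the forecaster reasoned that the product should lie high above the reactant, so it expected a saddle point close to the bicycle in shape. It therefore guessed a C5-C8 distance on the product side of the way.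

Then the calculation. On the course of the path, the path has a single stage, and the saddle point has a single imaginary frequency of 379i cm-1. For the geometry, the calculation gives C5-C8 at 1.85 Å at the transition state, to be set beside C5-C8 at 1.48 Å at the product end of the path. A word on definitions: the bond orders are of Wiberg's kind, in the IAO basis and the charges are IAO charges, at B3LYP-D3(BJ)/def2-SVP. At the saddle point the calculation gives C5-C8 with a bond order of 0.49 at the transition state and C2-C7 with a bond order of 1.61. The other two ring bonds come out as C5-C2 with a bond order of 1.03 and C8-C7 with a bond order of 0.98. As for progress, C5-C8 has made 49% of its change in bond order. The charges on the two closing carbons are -0.06 e on C5 and 0.30 e on C8.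

Energies next, and the convention for them: barriers are counted from the minimum at the reactant end of the path; unless something else is named they are given in electronic energy, in the gas phase, at M06-2X/def2-TZVP//B3LYP-D3(BJ)/def2-SVP. The calculation gives a 79.0 kcal/mol barrier in electronic energy above the minimum at the reactant end of the path at M06-2X/def2-TZVP//B3LYP-D3(BJ)/def2-SVP in the gas phase. For the whole step it gives a reaction energy of 65.8 kcal/mol in electronic energy between the minima at the two ends of the path at M06-2X/def2-TZVP//B3LYP-D3(BJ)/def2-SVP in the gas phase.

Verdicts, item by item. On the height: the blind forecast of 70.0 kcal/mol for the barrier in electronic energy above the minimum at the reactant end of the path at M06-2X/def2-TZVP//B3LYP-D3(BJ)/def2-SVP in the gas phase came out 9.0 kcal/mol too low. On the new bond: the blind forecast of 1.90 Å for C5-C8 at the transition state came out 0.05 Å too long, which counts as a hit. On the position along the path: the blind forecast that the transition state would be late does not hold: this is a central transition state.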